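Which groups sit at the reacting atoms? Read them off the drawn reaction, `CO[C:7]1=[CH:6][C@H:4](c2cccnc2)[C:2]1=O>>CO[C:7](/[CH:6]=[CH:4]\c1cccnc1)=[C:2]=O`: a carbonyl oxygen on C2, a pyridine ring on C4 and a methoxy group on C7, while C6 carries a hydrogen.

As drawn, from left to right, this step is an electrocyclic ring opening of a cyclobutenone to a vinylketene.

How is the reactant built? The ring of `CO[C:7]1=[CH:6][C@H:4](c2cccnc2)[C:2]1=O` has four members, all of them carbon. C2 is the ketone carbon and is joined by single bonds to C4 and C7. C4 bears one hydrogen and the pyridine ring, and it is the one stereocentre of the molecule. The pyridine ring is attached through a carbon with one further ring carbon between it and the ring nitrogen. C6 is joined to C4 by a single bond and to C7 by a double bond. The methoxy group reaches C7 through its oxygen.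

Which bonds change? Four do, and all of them lie in the ring. C2-C4 breaks. C7-C6 drops to a single bond. C6-C4 rises to a double bond. C2-C7 rises to a double bond. The pyridine ring, the methoxy group and the carbonyl oxygen stay attached to the atoms that held them. No atom enters or leaves, so reactant and product are isomers.

What is new in the product? `CO[C:7](=[C:2]=O)/[CH:6]=[CH:4]\c1cccnc1` is an open chain. C2 now bears two double bonds, one to its oxygen and one to C7, and this is the ketene unit. C6-C4 is drawn as a Z double bond, and C4 is no longer a stereocentre.

On geometries from B3LYP-D3(BJ)/def2-SVP throughout: electronic energies in the gas phase, with barriers from the minimum at the reactant end of the path.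

This step's barrier is 29.2 kcal/mol at B3LYP-D3(BJ)/def2-SVP and 34.3 kcal/mol at ωB97M-V/def2-TZVP: it moves by +5.1 kcal/mol.

Of its class 95 steps are computed alike: for them that move has a median of +4.1 kcal/mol, and eight of ten lie between +2.9 kcal/mol and +5.1 kcal/mol: this step lies at the upper edge of that span.

In eight of ten or more of these steps the class's median, added to the barrier at B3LYP-D3(BJ)/def2-SVP, gave the barrier at ωB97M-V/def2-TZVP to within 1.2 kcal/mol: on a next step of the class computed alike allow for that much.

On this step itself 29.2 kcal/mol with the median added gives 33.3 kcal/mol, 1.0 kcal/mol from the 34.3 kcal/mol at ωB97M-V/def2-TZVP: within that allowance; taken as it is, the barrier at B3LYP-D3(BJ)/def2-SVP misses that at ωB97M-V/def2-TZVP by 5.1 kcal/mol; this step is one of the 95 steps counted.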